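Which bonds have to be made and broken in `C[C:7]#[N+:4][O-:8].CC[C:3]#[C:1]C>>CC[c:3]1[o:8][n:4][c:7](C)[c:1]1C`?

The step drawn here, read from left to right, is a 1,3-dipolar cycloaddition of a nitrile oxide to an alkyne.

Two bonds form, C7-C1 and O8-C3, and none breaks.

What are the two molecules on the left? The nitrile oxide is a chain of three atoms, C7, N4 and O8, with a triple bond C7-N4, a formal positive charge on N4 and a formal negative charge on O8. The alkyne has its triple bond between C1 and C3.

What stands on the right? One molecule, an isoxazole: a five-membered ring of O8, N4, C7, C1 and C3, with no formal charge on any atom. C7-N4 and C1-C3, triple on the left, are ring bonds here.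

What sits at the reacting atoms? C7 and C1 each carry a methyl group, and C3 carries an ethyl group. The new bond C7-C1 therefore joins two methyl-bearing carbons, and O8-C3 joins the oxygen to the ethyl-bearing carbon.

Electronic energies in the gas phase are used throughout; one set of geometries, optimised at B3LYP-D3(BJ)/def2-SVP, serves both levels; a reaction energy is the difference between the separate, relaxed molecules of the two sides.

This step's reaction energy reads -79.3 kcal/mol at B3LYP-D3(BJ)/def2-SVP and -82.8 kcal/mol at ωB97M-V/def2-TZVP, a shift of -3.5 kcal/mol.

Over 231 counted steps of this class, the median shift is -3.5 kcal/mol and eight of ten fall between -4.5 kcal/mol and -2.6 kcal/mol; this step is among those counted and lies inside that span.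

For a further step of this class, the class's rule gives that step's reaction energy at ωB97M-V/def2-TZVP as the one at B3LYP-D3(BJ)/def2-SVP less 3.5 kcal/mol, with a margin of 1.0 kcal/mol (how far that span reaches from its median); such a margin covers the move from one level to the other and says nothing of the error left at the second.

On this step -79.3 kcal/mol less 3.5 kcal/mol gives -82.8 kcal/mol, which is the value computed at ωB97M-V/def2-TZVP to the tenth.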